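The groups on the reacting atoms can be read straight from the drawing of the step: `CC(C)(C)[N:7]=[N+:5]=[N-:8].C/[CH:1]=[CH:2]/[N+](=O)[O-]>>CC(C)(C)[N:7]1[N:5]=[N:8][C@H:2]([N+](=O)[O-])[C@H:1]1C`. On the azide, N7 carries a tert-butyl group, N5 is the central nitrogen with the formal positive charge, and N8 is the terminal nitrogen with the formal negative charge. On the alkene, C1 carries a methyl group and C2 carries a nitro group. Two bonds form, N7-C1 and N8-C2. C1-C2 drops to a single bond, and so does N7-N5. The product `C[C@@H:1]1[C@@H:2]([N+](=O)[O-])[N:8]=[N:5][N:7]1C(C)(C)C` holds a five-membered ring of N7, N5, N8, C2 and C1, and the methyl and nitro groups stand on neighbouring ring carbons.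

As drawn, from left to right, this step is a 1,3-dipolar cycloaddition of an azide to an alkene.

The saddle point and the minima on both sides were optimised at B3LYP-D3(BJ)/def2-SVP in the gas phase, and every other level below is a single point on those geometries. At the saddle point, the reacting atoms form a ring of five atoms. This discussion concerns these levels and this one saddle point alone, and it names no level as the right one. How high is the barrier to the two new bonds at the level of the geometry, and what do the single points give for the same saddle point? How much energy separates the two sides of the step at each level?

Unless something else is named, barriers are counted from the separated molecules and given in electronic energy, in the gas phase, at B3LYP-D3(BJ)/def2-SVP. For the optimised saddle point, the calculation finds a barrier of 9.9 kcal/mol above the separated molecules, in electronic energy at B3LYP-D3(BJ)/def2-SVP in the gas phase. The first single point gives a barrier of 15.1 kcal/mol above the separated molecules, in electronic energy at ωB97M-V/def2-TZVP//B3LYP-D3(BJ)/def2-SVP in the gas phase. The second single point brings a barrier of 17.5 kcal/mol above the separated molecules, in electronic energy at ωB97X-D/def2-TZVP//B3LYP-D3(BJ)/def2-SVP in the gas phase.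

Now the two sides of the step. The optimised minima give a reaction energy that comes to -24.2 kcal/mol between the separate, relaxed molecules of the two sides, in electronic energy at B3LYP-D3(BJ)/def2-SVP in the gas phase. From the first single point comes a reaction energy that comes to -27.5 kcal/mol between the separate, relaxed molecules of the two sides, in electronic energy at ωB97M-V/def2-TZVP//B3LYP-D3(BJ)/def2-SVP in the gas phase. The second single point yields a reaction energy that comes to -24.6 kcal/mol between the separate, relaxed molecules of the two sides, in electronic energy at ωB97X-D/def2-TZVP//B3LYP-D3(BJ)/def2-SVP in the gas phase.

What separates each single point from the level of the geometry, taking the barrier alone? Going from B3LYP-D3(BJ)/def2-SVP to ωB97M-V/def2-TZVP//B3LYP-D3(BJ)/def2-SVP, in electronic energy in the gas phase, raises the barrier, counted from the separated molecules, by 5.2 kcal/mol. For the second single point, going from B3LYP-D3(BJ)/def2-SVP to ωB97X-D/def2-TZVP//B3LYP-D3(BJ)/def2-SVP, in electronic energy in the gas phase, raises the barrier, counted from the separated molecules, by 7.6 kcal/mol.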